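`C[C:9](C)=[CH2:5].[H]/[N:1]=[C:3](\C)O>>C[C:9]1(C)[NH:1][C:3](C)(O)[CH2:5]1` shows two bonds that form, C3-C5 and N1-C9, between an alkene with two methyl groups on one olefinic carbon and an imidic acid whose imine carbon bears a methyl and a hydroxyl group. Each partner is drawn with one double bond, the product with none, and the product is a four-membered ring holding one nitrogen. In the calculation, the reactant end of the path is one complex in which the two partners lie side by side.

Atom by atom, the IAO charge, at B3LYP-D3(BJ)/def2-SVP, in e at the reactant end of the path, then at the transition state, then at the product end: C5 -0.33, -0.48, -0.28; C9 0.06, 0.25, 0.16; N1 -0.52, -0.68, -0.44; C3 0.38, 0.46, 0.34. N1 is the imine nitrogen, which carries a hydrogen throughout, and C5 is the methylene end of the alkene; of the three places it is at the transition state that N1 is most negative: by 0.16 e against the reactant end of the path, by 0.24 e against the product end; of the three places it is at the transition state that C5 is most negative: by 0.15 e against the reactant end of the path, by 0.20 e against the product end. For the same two ring atoms, the two largest shifts toward negative charge among the labelled atoms on the way to the transition state are N1's and C5's: 0.16 e and 0.15 e. C9 is the alkene carbon that bears the two methyl groups, and the largest shift toward positive charge among the labelled atoms on the way to the transition state is C9's: 0.19 e.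

Again reactant end, transition state, product end of the path: the Wiberg orders (IAO basis, at B3LYP-D3(BJ)/def2-SVP) of the bonds that change: C3-C5 0.00, 0.37, 0.95; N1-C9 0.00, 0.30, 0.97; C9-C5 1.91, 1.21, 0.97; C3-N1 1.83, 1.20, 0.99. Over the bonds that form or break (C3-C5 and N1-C9), and not over those that only change their order, the synchronicity at the transition state comes to 0.88; at 1 all of them would have gone through the same share of their change in bond order. Reactant end of the path, transition state, product end: in that order, the sum of the Wiberg orders of the changing bonds that end at one atom: N1 (N1-C9 and C3-N1): 1.83, 1.50, 1.96, the transition state's the lowest of the three; C5 (C3-C5 and C9-C5): 1.91, 1.58, 1.92, the transition state's the lowest of the three; C9 (N1-C9 and C9-C5): 1.91, 1.51, 1.94, the transition state's the lowest of the three. Of every 100 labelled atoms, in the steps computed for this set as this one was, that have two or more changing bonds and are more negative at the transition state than at either end of the path, the sum of these bonds' orders is lowest at the transition state, by 0.10 or more against both ends, in 95, neither lowest nor highest by that much in 5, and highest in 0; N1 is one of the 95 with the lowest sum at the transition state; C5 is one of the 95 with the lowest sum at the transition state.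

For the closure of the ring through C3-C5 and N1-C9 the computation arrives at a barrier in electronic energy above the separated molecules at ωB97M-V/def2-TZVP//B3LYP-D3(BJ)/def2-SVP in the gas phase that comes to 62.0 kcal/mol.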